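In `CC[N+:5](=[CH2:2])[C-:4](C#N)[C:3](CC(C)C)=[O:1]>>CC[N:5]1[CH2:2][O:1][C:3](CC(C)C)=[C:4]1C#N` the bond to be made is C2-O1, and C3-O1, C4-C3 and N5-C2 each change their drawn order. As drawn, from left to right, this step is a ring closure of an acyl azomethine ylide to a 4-oxazoline. The reactant `[CH2:2]=[N+:5](CC)[C-:4](C#N)[C:3](=[O:1])CC(C)C` is an open chain with two formal charges on neighbouring atoms: plus on N5, minus on C4. N5 also bears an ethyl group and is double-bonded to C2, a methylene end with two hydrogens. C4 bears a cyano group and is joined to the carbonyl carbon C3, whose other substituent is an isobutyl group; O1 is the carbonyl oxygen. As drawn, the new bond C2-O1 closes a five-membered ring of O1, C2, N5, C4 and C3. C3-O1 drops to a single bond, N5-C2 drops to a single bond, and C4-C3 rises to a double bond. The formal charges of the reactant are gone from the drawing of the product `CC[N:5]1[CH2:2][O:1][C:3](CC(C)C)=[C:4]1C#N`, in which the ring methylene C2 stands between N5 and O1. No structure was relaxed in a solvent model: each such model acts on the gas-phase geometries as they are; every barrier here is an electronic energy at B3LYP-D3(BJ)/def2-SVP; the zero of every barrier is the reactant at its lowest located minimum. From a conductor-like polarizable continuum model of acetonitrile to the SMD (solvation model based on density) continuum model of acetonitrile this step's barrier goes from 9.0 kcal/mol to 8.4 kcal/mol, and the shift is -0.6 kcal/mol. Across the 55 steps counted in this class, the median shift of the barrier is -0.5 kcal/mol; eight of ten lie between -0.7 kcal/mol and -0.4 kcal/mol; this step is one of the counted; it lies within that span. When a further step of the class is taken up, the barrier in the conductor-like model of acetonitrile less 0.5 kcal/mol serves as the estimate of the one in the SMD model of acetonitrile, in most cases within 0.2 kcal/mol (so far does the span reach from its median); the margin speaks of the shift alone and leaves open whether either model is right. With this step's own numbers the rule reads 9.0 kcal/mol less 0.5 kcal/mol, or 8.5 kcal/mol; the calculation in the SMD model of acetonitrile gives 8.4 kcal/mol; the two lie 0.1 kcal/mol apart, inside the margin; had nothing been taken off, 0.6 kcal/mol would lie between the two.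

How often such an estimate holds was counted on some computed cases of the class; for further cases it may hold less often.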